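`C[C:5](=[O:1])[CH:6]=[C:3]=[O:7].C[C:9](c1cccc(Cl)c1)=[O:2]>>C[C:5]1=[CH:6][C:3](=[O:7])[O:2][C@:9](C)(c2cccc(Cl)c2)[O:1]1`

`C[C:5](=[O:1])[CH:6]=[C:3]=[O:7].C[C:9](c1cccc(C(F)(F)F)c1)=[O:2]>>C[C:5]1=[CH:6][C:3](=[O:7])[O:2][C@:9](C)(c2cccc(C(F)(F)F)c2)[O:1]1`

The pair shown is made of two reactions of a single class: from left to right as drawn, a [4+2] cycloaddition of an alpha-oxoketene with a carbonyl compound to a 1,3-dioxin-4-one each time.

The oxoketene on the left-hand side is the same molecule in the 3-chlorophenyl member and in the 3-(trifluoromethyl)phenyl member. In it, C5 carries a methyl group and a double bond to O1, and C6 links C5 to the ketene carbon C3, which bears O7. Its partner in each case is a methyl ketone with a benzene ring: C9 carries the methyl group, the ring and a double bond to O2.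

On the right-hand side the two molecules have become one, a six-membered ring that runs through C5, C6, C3, O2, C9 and O1. Two bonds form, O1-C9 and C3-O2, and these close the ring. No atom loses its link to a neighbour. O1-C5 drops to a single bond, C6-C3 drops to a single bond, and C9-O2 drops to a single bond. C5-C6 rises to a double bond. C9 now holds both ring oxygens, O1 and O2.

The one change between the members is the group on the benzene ring: a chlorine atom in the 3-chlorophenyl member, a trifluoromethyl group in the 3-(trifluoromethyl)phenyl member. On both sides of each reaction the ring is bonded to C9 through one ring carbon, and the group stands at the meta position of the ring. That places it further off: it sits neither on an atom whose bonds change nor next to one.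

Reactants and products keep the structures optimised at B3LYP-D3(BJ)/def2-SVP, where their harmonic frequencies are computed as well; a reaction energy is, for both members, the difference between the separate, relaxed molecules of the two sides, left-hand side subtracted from right-hand side; which member has the lower, that is the more negative, reaction energy is said only for differences above 1.0 kcal/mol; the reaction energies compared come from the single level B3LYP-D3(BJ)/def2-SVP, for the gas phase; free energy is meant at 298.15 K, with each molecule as an ideal gas at 1 atm; both reactions join two molecules into one; the entropy lost with the free motion of two molecules enters only the free energy, with a plus sign.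

The reaction energies in electronic energy are -29.4 kcal/mol (the 3-chlorophenyl member) and -29.4 kcal/mol (the 3-(trifluoromethyl)phenyl member): to the tenth the two values agree, too close to call.

In free energy the 3-chlorophenyl member shows a reaction energy of -9.9 kcal/mol, the 3-(trifluoromethyl)phenyl member one of -11.2 kcal/mol; the difference comes to 1.3 kcal/mol, and the lower value belongs to the 3-(trifluoromethyl)phenyl member.

The difference, the 3-(trifluoromethyl)phenyl member's reaction energy less the 3-chlorophenyl member's, is itself a reaction energy: that of a formal exchange, the 3-(trifluoromethyl)phenyl member's reaction run forwards and the 3-chlorophenyl member's run backwards.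

The step from electronic energy to free energy changes the reaction energy of the 3-chlorophenyl member by +19.5 kcal/mol and that of the 3-(trifluoromethyl)phenyl member by +18.2 kcal/mol; the difference was 0.0 kcal/mol and becomes -1.3 kcal/mol: a change of 1.3 kcal/mol.

Within the class (824 counted pairs from 468 reactions), this change of the kind of energy shifts a reaction energy by 19.7 kcal/mol and the difference within a pair by 0.4 kcal/mol, median sizes; in eight pairs out of ten the difference changes by at most 0.8 kcal/mol; a lower member can be named in electronic energy in 551 pairs: in free energy the same member is lower in 498, the other in 3, and the call is too close in 50; this pair was itself counted.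

Given a further pair from this class, take the difference in free energy to be its value in electronic energy: within 0.8 kcal/mol of that value eight times out of ten; of the 551 ranked pairs the ranking survives in 498; the 0.4 kcal/mol of a difference compares with 19.7 kcal/mol for a reaction energy on its own: at least double; the accuracy of the harmonic treatment is not what these counts test.

For this pair the rule is off by 1.3 kcal/mol, a miss outside the 0.8 kcal/mol that covers eight pairs in ten; the call is too close in electronic energy; in free energy the lower reaction energy belongs to the 3-(trifluoromethyl)phenyl member.

How often such an estimate holds was counted on some computed cases of the class; for further cases it may hold less often.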